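`CN1[CH2:5][C:8](Oc2ccccc2)=[C:1](C)[CH2:9]1`

Reading the structures first. C5 and C9 are the two saturated ring carbons, each bonded to the ring nitrogen, and that nitrogen carries a methyl group. C5 holds H5, C9 holds H9, and each of these carbons holds one further hydrogen as well. C8 is bonded to C5 and bears the phenoxy group through its oxygen. C1 is bonded to C9 and bears a methyl group. C8 and C1 are joined by the ring's double bond, and the ring has five members.

The step as drawn: `CN1[CH2:5][C:8](Oc2ccccc2)=[C:1](C)[CH2:9]1>>Cn1[cH:5][c:8](Oc2ccccc2)[c:1](C)[cH:9]1.[H][H]`.

As drawn, from left to right, this step is a loss of dihydrogen from a five-membered ring (a 1,4-elimination across the ring).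

Bookkeeping from the drawing: H5-H9 forms, while H5-C5 and C9-H9 break. One bond forms and two break. In the drawn product C8-C1 drops to a single bond, C5-C8 and C1-C9 each rise to a double bond, and the five-membered ring is aromatic.

What would that cost? From the structures alone one would expect the price to lie in two strong carbon-hydrogen bonds, which should be largely broken before the hydrogen-hydrogen bond and the ring's stabilisation had developed. The forecaster reasoned that the ring nitrogen would push electron density toward C5 and C9 and ease that price. The phenoxy group on C8 and the methyl group on C1 should alter the barrier only slightly, since the forecaster judged them remote from the breaking bonds. The forecaster argued that the new aromatic ring should outweigh trading two carbon-hydrogen bonds for one hydrogen-hydrogen bond and one extra pi bond. It expected the phenoxy and methyl groups to conjugate better with the aromatic ring than with the isolated double bond. The step should therefore release energy overall.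

Now the height of the climb. Energies are given in electronic energy at ωB97M-V/def2-TZVP//B3LYP-D3(BJ)/def2-SVP in the gas phase, unless something else is named, and a barrier is counted from the reactant at its lowest located minimum. This saddle point has a barrier in electronic energy above the reactant at its lowest located minimum at ωB97M-V/def2-TZVP//B3LYP-D3(BJ)/def2-SVP in the gas phase that comes to 50.2 kcal/mol. The blind forecast of 48.0 kcal/mol for the barrier in electronic energy above the reactant at its lowest located minimum at ωB97M-V/def2-TZVP//B3LYP-D3(BJ)/def2-SVP in the gas phase lies 2.2 kcal/mol under the calculated value.

The same geometries can be rescored. The barrier in electronic energy above the reactant at its lowest located minimum in the gas phase, always with the saddle point and the minima on both sides as optimised at B3LYP-D3(BJ)/def2-SVP, comes to 47.6 kcal/mol at B3LYP-D3(BJ)/def2-SVP, 48.5 kcal/mol at B3LYP-D3(BJ)/def2-TZVP, 51.2 kcal/mol at M06-2X/6-311+G(d,p), 50.9 kcal/mol at M06-2X/def2-TZVP and 50.2 kcal/mol at ωB97M-V/def2-TZVP. The shifts start from the level of the geometries. Staying with that functional, going from B3LYP-D3(BJ)/def2-SVP to B3LYP-D3(BJ)/def2-TZVP//B3LYP-D3(BJ)/def2-SVP, in electronic energy in the gas phase, moves the barrier, counted from the reactant at its lowest located minimum, by 0.9 kcal/mol, which counts as about the same. Changing the functional, going from B3LYP-D3(BJ)/def2-SVP to M06-2X/6-311+G(d,p)//B3LYP-D3(BJ)/def2-SVP, in electronic energy in the gas phase, raises the barrier, counted from the reactant at its lowest located minimum, by 3.6 kcal/mol. With the other basis set on that same functional, going from B3LYP-D3(BJ)/def2-SVP to M06-2X/def2-TZVP//B3LYP-D3(BJ)/def2-SVP, in electronic energy in the gas phase, raises the barrier, counted from the reactant at its lowest located minimum, by 3.4 kcal/mol.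

Continuum solvent comes last, in four settings. In the first, going from the gas phase to a conductor-like polarizable continuum model of acetonitrile at B3LYP-D3(BJ)/def2-SVP, in electronic energy, lowers the barrier, counted from the reactant at its lowest located minimum, by 1.1 kcal/mol. In the second, going from the gas phase to the SMD (solvation model based on density) continuum model of acetonitrile at B3LYP-D3(BJ)/def2-SVP, in electronic energy, moves the barrier, counted from the reactant at its lowest located minimum, by 0.8 kcal/mol, which counts as about the same. In the third, going from the gas phase to a conductor-like polarizable continuum model of toluene at B3LYP-D3(BJ)/def2-SVP, in electronic energy, moves the barrier, counted from the reactant at its lowest located minimum, by 0.6 kcal/mol, which counts as about the same. In the fourth, going from the gas phase to the SMD (solvation model based on density) continuum model of toluene at B3LYP-D3(BJ)/def2-SVP, in electronic energy, moves the barrier, counted from the reactant at its lowest located minimum, by 0.1 kcal/mol, which counts as about the same.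

That leaves where the step leads. The path ends on a reaction energy of 7.8 kcal/mol in electronic energy between the minima at the two ends of the path at ωB97M-V/def2-TZVP//B3LYP-D3(BJ)/def2-SVP in the gas phase. The calculation also has a reaction energy of 5.7 kcal/mol in electronic energy between the minima at the two ends of the path at B3LYP-D3(BJ)/def2-SVP in the gas phase. The step comes out at a reaction energy of 10.8 kcal/mol in electronic energy between the separate, relaxed molecules of the two sides at ωB97M-V/def2-TZVP//B3LYP-D3(BJ)/def2-SVP in the gas phase. The blind forecast of -8.0 kcal/mol for the reaction energy in electronic energy between the separate, relaxed molecules of the two sides at ωB97M-V/def2-TZVP//B3LYP-D3(BJ)/def2-SVP in the gas phase lies 18.8 kcal/mol under the calculated value.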